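Seeing `C1CC[S:5]C1.COC(=O)[CH2:2][Br:3]>>COC(=O)[CH2:2][S+:5]1CCCC1.[Br-:3]`, the forecaster pictured S5 arriving at C2 from the side opposite Br3. The forecaster reasoned that the C2-Br3 bond would break in concert with that attack. Let us slow down and read the drawing ourselves, as we do with anything new on this whiteboard. The step drawn here, read from left to right, is a bimolecular alkylation of a sulfide by an alkyl halide to a sulfonium salt. Partner A is `C1CC[S:5]C1`, which bears S5, and partner B is `COC(=O)[CH2:2][Br:3]`, which bears C2 and Br3. Partner A is a ring of five atoms, four of them carbon. S5 is bonded to two of those ring carbons and carries no formal charge. In partner B, C2 is a methylene carbon bearing the ester group and Br3. Two bonds change as drawn: S5-C2 forms and C2-Br3 breaks. On the right of the arrow we have a formal positive charge on S5 and a bromide anion, so two neutral molecules give a cation and an anion.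

Let us follow the forecaster toward a barrier. The forecaster reasoned that a step creating charge from neutral partners would benefit from the polar medium. It reasoned that the carbonyl beside C2 should lower the antibonding orbital that sulfur feeds into. The forecaster thought the ester group would also spread the partial negative charge at C2. Bromide should leave easily, with a long, weak bond to carbon. The forecaster judged the soft sulfur well matched to a soft carbon. The ring was thought to hold the two carbons on sulfur back and out of the way. The forecaster concluded that these features would support one firm estimate for the barrier.

We turn to the geometry it expected. The forecaster expected the carbon-bromine bond to be clearly stretched at the transition state. It expected S5-C2 to be still long at that point. The forecaster reasoned that a good leaving group and a soft nucleophile would put C2 near the middle of the two heavy atoms. Each bond should be partway through its change, and the forecaster pictured the transition state as central, neither early nor late.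

Now we let the calculation speak, and we take the questions one at a time. The path has a single stage. We begin with the bond that must break, and the calculation has C2-Br3 at 1.98 Å at the reactant end of the path. Moving along the path we reach C2-Br3 at 2.48 Å at the transition state. The forecast of 2.40 Å for C2-Br3 is 0.08 Å shorter than the calculated value and counts as a hit. Now the bond that must form, which finishes with S5-C2 at 1.83 Å at the product end of the path. Stepping back along the path we find S5-C2 at 2.45 Å at the transition state. The forecast of 2.55 Å for S5-C2 is 0.10 Å longer than the calculated value and counts as a hit.

How high is the climb to that geometry? The level is ωB97M-V/def2-TZVP//B3LYP-D3(BJ)/ma-def2-SVP (with p functions on hydrogen) in a conductor-like polarizable continuum model of acetonitrile and the energies are given in electronic energy, unless something else is named; a barrier is counted from the complex of the two partners; the geometries were optimised in that medium too. One figure to write on the board is a barrier in electronic energy above the separated molecules at B3LYP-D3(BJ)/ma-def2-SVP (with p functions on hydrogen) in a conductor-like polarizable continuum model of acetonitrile that comes to 6.1 kcal/mol. The figure we came for is a barrier in electronic energy above the complex of the two partners at ωB97M-V/def2-TZVP//B3LYP-D3(BJ)/ma-def2-SVP (with p functions on hydrogen) in a conductor-like polarizable continuum model of acetonitrile that comes to 18.3 kcal/mol. The blind forecast of 17.0 kcal/mol for the barrier in electronic energy above the complex of the two partners at ωB97M-V/def2-TZVP//B3LYP-D3(BJ)/ma-def2-SVP (with p functions on hydrogen) in a conductor-like polarizable continuum model of acetonitrile lies 1.3 kcal/mol under the calculated value and counts as a hit. For the whole step we then write down a reaction energy of -9.5 kcal/mol in electronic energy between the minima at the two ends of the path at ωB97M-V/def2-TZVP//B3LYP-D3(BJ)/ma-def2-SVP (with p functions on hydrogen) in a conductor-like polarizable continuum model of acetonitrile.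

What does the climb pay for? The electronic distortion energy of partner B at B3LYP-D3(BJ)/ma-def2-SVP (with p functions on hydrogen) in a conductor-like polarizable continuum model of acetonitrile, 22.5 kcal/mol, is larger than that of partner A, 0.2 kcal/mol. Against that we write an electronic interaction energy of -16.7 kcal/mol between the two distorted partners at the transition state at B3LYP-D3(BJ)/ma-def2-SVP (with p functions on hydrogen) in a conductor-like polarizable continuum model of acetonitrile. We look at the frontier orbitals of the two partners next. The gap from the HOMO of partner B to the LUMO of partner A at B3LYP-D3(BJ)/ma-def2-SVP (with p functions on hydrogen), 8.3 eV, is larger than the gap from the HOMO of partner A to the LUMO of partner B at B3LYP-D3(BJ)/ma-def2-SVP (with p functions on hydrogen), 4.4 eV.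

How does charge move between the partners? Charges are IAO charges and bond orders are Wiberg bond orders in the IAO basis, at B3LYP-D3(BJ)/ma-def2-SVP (with p functions on hydrogen). On S5 we have a charge of -0.02 e on S5 at the reactant end of the path and a charge of 0.26 e on S5 at the transition state. On Br3 we have a charge of -0.08 e on Br3 at the reactant end of the path and a charge of -0.55 e on Br3 at the transition state. Partner A has given up 0.40 e of charge at the transition state, and partner B has taken up 0.40 e of charge at the transition state.

That leaves the look of the saddle point. How far have the two bonds come? We write up an S5-C2 bond order of 0.40 at the transition state and a C2-Br3 bond order of 0.46. S5-C2 stands at 40% of its change in bond order, and C2-Br3 stands at 53% of its change in bond order. On average the two forming and breaking bonds stand at 47% of their change in bond order. The blind forecast that the transition state would be central holds: the saddle point is central.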